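The bonds to be made and broken stand in `C[CH:9](C)[N@@H+:2](C#N)[O-:4]>>C[CH:9](C)[O:4][NH:2]C#N`: C9-O4 forms and C9-N2 breaks. A class here gathers steps in which the same bonds change; in this step a carbon-oxygen bond forms and a carbon-nitrogen bond breaks; its fellow members are steps that start from one molecule, from a public data set, recomputed here. In the steps of one class the same bonds change and the same ones share an atom; the members have at most 10 non-hydrogen atoms.

What is the reactant? It is a neutral molecule with two opposite formal charges on neighbouring atoms. N2 bears the formal positive charge and four substituents: the isopropyl group through C9, a hydrogen, a cyano group and O4. O4 bears the formal negative charge and has N2 as its sole bonded neighbour. With four different substituents, N2 is a stereocentre as drawn.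

What sits at the carbon that changes partners? C9 is a secondary carbon: it bears two methyl groups and one hydrogen, and its fourth bond runs to N2. Both changing bonds share this atom, and their other ends, N2 and O4, are directly bonded to each other in the reactant.

What is new in the product `C[CH:9](C)[O:4][NH:2]C#N`? The isopropyl group now stands on O4 through the new bond C9-O4. O4 bears two single bonds and no formal charge. N2 bears three substituents, the hydrogen, the cyano group and O4, and also has no formal charge.

Both barriers are electronic energies in the gas phase, counted from the minimum at the reactant end of the path, on geometries from B3LYP-D3(BJ)/def2-SVP.

The barrier of this step: 48.5 kcal/mol at M06-2X/def2-TZVP; 46.0 kcal/mol at ωB97M-V/def2-TZVP; the move, -2.5 kcal/mol. The 145 steps of its class computed alike show -2.1 kcal/mol in the median for that change, eight of ten between -3.2 kcal/mol and +0.1 kcal/mol: this step lies inside that span. Here the allowance outweighs the class's median move, -2.1 kcal/mol; what carries over to a next step computed alike is the barrier at M06-2X/def2-TZVP plus the class's median, with an allowance of 2.2 kcal/mol, as an estimate of the barrier at ωB97M-V/def2-TZVP: eight of ten or more of the counted steps lay inside. With nothing added this step's barriers at M06-2X/def2-TZVP and at ωB97M-V/def2-TZVP lie 2.5 kcal/mol apart; with the median added the sum reads 46.4 kcal/mol and misses by 0.4 kcal/mol: within the allowance. The 145 steps counted include this step.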